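Bonds to make and break in `COC(OC)[S@@:8](=[O:5])[S:9][CH3:2]>>COC(OC)[S:8][OH:5].[S:9]=[CH2:2]`: H2-O5 forms, while H2-C2 and S9-S8 break. As drawn, from left to right, this step is a syn elimination of a thiosulfinate over five centres, giving a thiocarbonyl compound and a sulfenic acid. The reactant `COC(OC)[S@@:8](=[O:5])[S:9][CH3:2]` is the thiosulfinate: S8 carries O5, drawn double, plus S9 and a carbon bearing two methoxy groups and one hydrogen. S8 is a stereocentre as drawn, and S9 links it to C2, a methyl carbon. H2 passes from C2 to O5. C2-S9 rises to a double bond, and S8-O5 drops to a single bond. Two molecules come out. `COC(OC)[S:8][OH:5]` is the sulfenic acid, where O5 holds the former H2 and S8 is no stereocentre. `[CH2:2]=[S:9]` is the thiocarbonyl compound, with C2 carrying two hydrogens. At the saddle point the reacting atoms form a ring of five atoms. One level serves throughout, B3LYP-D3(BJ)/def2-SVP, and the energies are electronic; a solvent model enters by single points alone, on the geometries optimised in the gas phase; every barrier is taken from the reactant at its lowest located minimum. This step's barrier stands at 18.6 kcal/mol in a conductor-like polarizable continuum model of acetonitrile and at 18.0 kcal/mol in the SMD (solvation model based on density) continuum model of acetonitrile; that makes a shift of -0.6 kcal/mol. Looking at all 89 counted steps of this class, the median shift of the barrier is -0.5 kcal/mol; eight of ten lie between -0.7 kcal/mol and -0.3 kcal/mol; this step, itself counted, lies within that span. Where a further step of this class comes in, the class's rule gives that step's barrier in the SMD model of acetonitrile as the one in the conductor-like model of acetonitrile less 0.5 kcal/mol, plus or minus 0.2 kcal/mol, the span's greatest distance from the median; the margin is on the shift alone, not on how true either model is. With this step's own numbers the rule reads 18.6 kcal/mol less 0.5 kcal/mol, or 18.1 kcal/mol; computed in the SMD model of acetonitrile, the barrier is 18.0 kcal/mol; the two lie 0.1 kcal/mol apart, inside the margin; the barrier in the conductor-like model of acetonitrile, left as it is, lies 0.6 kcal/mol from the value computed in the SMD model of acetonitrile. A basis as small as def2-SVP describes oxidised sulfur poorly. On the same geometries the more reliable ωB97M-V/def2-TZVP puts this step's gas-phase barrier 11.2 kcal/mol higher than B3LYP-D3(BJ)/def2-SVP does.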